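`FC(F)(F)c1ccc(/[CH:2]=[CH:7]/[CH2:3][SiH3:9])cc1>>FC(F)(F)c1ccc([C@@H:2]([CH:7]=[CH2:3])[SiH3:9])cc1`

`Clc1ccccc1/[CH:2]=[CH:7]/[CH2:3][SiH3:9]>>Clc1ccccc1[C@@H:2]([SiH3:9])[CH:7]=[CH2:3]`

The two reactions shown share their class: either one, taken from left to right as drawn, is a 1,3-silyl shift of an allylsilane.

Both reactions share the same three-carbon chain, C2, C7 and C3, and the same silyl group, with Si9 as its central atom. On the left-hand side of the 4-(trifluoromethyl)phenyl member and of the 2-chlorophenyl member stands an open-chain allylsilane: an aryl ring on C2, a trans double bond between C2 and C7, and C3 as a methylene carrying the silyl group. On the right-hand side of each stands its isomer, in which C2 carries the aryl ring, the silyl group and one hydrogen, and C3 is a terminal methylene. On the right-hand side Si9-C2 is a new bond, and Si9-C3 is lost. C3-C7 rises to a double bond, and C7-C2 drops to a single bond. The group changed from one member to the other is the aryl ring, and on both sides it sits directly on C2, an atom whose bonds change. In the 4-(trifluoromethyl)phenyl member the trifluoromethyl group stands para to the ring carbon bonded to C2; in the 2-chlorophenyl member the chlorine stands ortho to that ring carbon.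

A difference of 1.0 kcal/mol or less is too close to call; above that, the lower reaction energy is the more negative or less positive one; what is compared throughout is the electronic reaction energy in the gas phase; the same structures, those optimised at B3LYP-D3(BJ)/def2-SVP, are used at both levels; both reaction energies are defined alike: the difference between the reactant and the product, each at its lowest located minimum, with the left-hand side subtracted.

At B3LYP-D3(BJ)/def2-SVP the 4-(trifluoromethyl)phenyl member shows a reaction energy of 6.5 kcal/mol, the 2-chlorophenyl member one of 5.2 kcal/mol, so that the 2-chlorophenyl member lies 1.3 kcal/mol lower.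

The 4-(trifluoromethyl)phenyl member has a reaction energy of 4.5 kcal/mol at ωB97M-V/def2-TZVP, the 2-chlorophenyl member one of 4.0 kcal/mol; the two differ by 0.5 kcal/mol: too close to call.

Subtracting the 4-(trifluoromethyl)phenyl member's reaction energy from the 2-chlorophenyl member's gives the energy of a formal exchange: the 2-chlorophenyl member's reaction forwards, the 4-(trifluoromethyl)phenyl member's backwards.

From B3LYP-D3(BJ)/def2-SVP to ωB97M-V/def2-TZVP, -2.0 kcal/mol is the shift of the 4-(trifluoromethyl)phenyl member's reaction energy and -1.2 kcal/mol that of the 2-chlorophenyl member's; the difference between the two changes by 0.8 kcal/mol, from -1.3 kcal/mol to -0.5 kcal/mol.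

For this class the count runs over 257 pairs, which draw on 198 reactions: a reaction energy shifts by 0.8 kcal/mol in the median, a difference by 0.6 kcal/mol (sizes only); eight in ten differences change by 1.6 kcal/mol at most; ranking is possible at B3LYP-D3(BJ)/def2-SVP for 145 pairs: at ωB97M-V/def2-TZVP the ranking comes out the same in 99, opposite in none, too close to call in 46; this pair is one of the pairs counted for the class.

Given a further pair from this class, carry the difference at B3LYP-D3(BJ)/def2-SVP over unchanged; eight times out of ten the difference at ωB97M-V/def2-TZVP lies within 1.6 kcal/mol of that; of the 145 ranked pairs the ranking survives in 99; one reaction energy alone shifts by 0.8 kcal/mol in the median, more than the 0.6 kcal/mol of a difference but short of double; agreement between the two settings is counted; the accuracy of either level is a separate matter.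

Carried over unchanged, this pair's difference would be off by 0.8 kcal/mol, within the 1.6 kcal/mol allowed; the 2-chlorophenyl member lies lower at B3LYP-D3(BJ)/def2-SVP, while at ωB97M-V/def2-TZVP no lower member can be named.

How often such an estimate holds was counted on some computed cases of the class; for further cases it may hold less often.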